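Two groups sit next to the reacting atoms of `COB(OC)[C@@H]1[C@@H](C)[C@H:9]2[C:5](=O)[O:3][C@@H:8]1[CH:2]=[CH:4]2>>O=[C:5]=[O:3].COB(OC)[C@@H]1[C@@H](C)[CH:9]=[CH:4][CH:2]=[CH:8]1`. C9 is bonded to a ring carbon that bears a methyl group, and C8 is bonded to a ring carbon that bears a boron atom with two methoxy groups; these two substituted carbons are bonded to each other. C9 also carries one hydrogen, the carbonyl carbon C5 and the alkene carbon C4. C8 also carries one hydrogen, the ester oxygen O3 and the alkene carbon C2. C5 bears a carbonyl oxygen and is single-bonded to O3, and C2 and C4 are the two ends of the carbon-carbon double bond of the reactant. C9-C5 breaks, C8-O3 breaks, and C5 departs with its two oxygens as carbon dioxide, in which O3-C5 rises to a double bond. The other product is a cyclohexadiene. C9-C4 rises to a double bond, C2-C8 rises to a double bond, and C4-C2 drops to a single bond. C9 and C8, which held the departing unit, are now alkene carbons, each bearing one hydrogen. A card (a summary in numbers, counted over reactions of one class) of this reaction's class rests on 30 reactions that we have computed ourselves; each is, as drawn, a retro-Diels-Alder loss of carbon dioxide from the bicyclic adduct of a 2-pyrone and an alkene; without exception they start from the adduct of 2-pyrone, methyl 2-pyrone-3-carboxylate or methyl 2-pyrone-5-carboxylate, and an alkene that bears two or three groups on its double bond. A barrier counts from the minimum at the reactant end of the path; all energies are electronic, at ωB97M-V/def2-TZVP//B3LYP-D3(BJ)/def2-SVP in the gas phase. 38.5 kcal/mol is the card's median barrier, and 37.2 kcal/mol to 40.1 kcal/mol holds eight of ten of its barriers. The card's test on itself: each member is left out in turn and given the median of the others; the mean absolute error is 1.2 kcal/mol, and 93% of the estimates lie within two kcal/mol. The card's estimate for this reaction, made without it, comes to 38.5 kcal/mol. 37.4 kcal/mol is the barrier from this reaction's own calculation. Of the card's barriers eight in ten fill a range, and this one lies inside it. The estimate came out 1.1 kcal/mol too high, a miss about as large as the card's mean error of 1.2 kcal/mol. At the saddle point, the card has C9-C5 between 1.77 Å and 1.85 Å in eight of ten reactions and estimates 1.81 Å; calculated: 1.76 Å; the card has C8-O3 between 2.11 Å and 2.23 Å in eight of ten reactions and estimates 2.17 Å; calculated: 2.23 Å.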